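The molecule `Fc1ccc([C:2]#[N+:1][CH2-:4])cc1` carries a fluorophenyl ring on C2. C2 is triple-bonded to N1, which bears a formal positive charge, and N1 is bonded to C4, a methylene end with a formal negative charge. Its partner `CC(C)[C:7]#[CH:6]` is a terminal alkyne: an isopropyl group sits on C7, and C6, the other alkyne carbon, bears one hydrogen and no other group.

Which bonds can form? C2 and C4 must each find one alkyne carbon, and there are two ways to pair them. One pairing, the substituted carbon at unsubstituted carbon path, is drawn as `Fc1ccc([C:2]#[N+:1][CH2-:4])cc1.CC(C)[C:7]#[CH:6]>>CC(C)[C:7]1=[CH:6][C:2](c2ccc(F)cc2)=[N:1][CH2:4]1`: C2-C6 forms and C4-C7 forms. The other, the substituted carbon at substituted carbon path, is drawn as `Fc1ccc([C:2]#[N+:1][CH2-:4])cc1.CC(C)[C:7]#[CH:6]>>CC(C)[C:7]1=[CH:6][CH2:4][N:1]=[C:2]1c1ccc(F)cc1`: C2-C7 forms and C4-C6 forms. Either way the product holds a five-membered ring, `CC(C)[C:7]1=[CH:6][C:2](c2ccc(F)cc2)=[N:1][CH2:4]1` on one path and `CC(C)[C:7]1=[CH:6][CH2:4][N:1]=[C:2]1c1ccc(F)cc1` on the other. In both products C6 and C7 are joined by a double bond in the ring, N1 is double-bonded to C2, and C4 is singly bonded to N1.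

What might the structures alone lead one to expect? The forecaster reasoned that C2 would be the electrophilic end and that its reach toward the alkyne would be the decisive interaction. It reasoned that C2 bonding to C6 would build positive character on C7 beside the isopropyl group. The forecaster argued that C2 bonding to C7 would place the fluorophenyl ring and the isopropyl group on adjacent forming centres. It thought that orbital pairing would pull the other way, toward C4 bonding to C6. The forecaster expected that the path forming C2-C6 would have the lower barrier, and it guessed a figure for the gap.

The setting, unless another is named: electronic energy, ωB97M-V/def2-TZVP//B3LYP-D3(BJ)/def2-SVP, the gas phase, with a barrier measured from the separated molecules. The blind forecast that the substituted carbon at unsubstituted carbon path would have the lower barrier does not hold: the barrier in electronic energy above the separated molecules at ωB97M-V/def2-TZVP//B3LYP-D3(BJ)/def2-SVP in the gas phase on the substituted carbon at substituted carbon path, 8.7 kcal/mol, is lower than that on the substituted carbon at unsubstituted carbon path, 10.0 kcal/mol. As for the size of the split, the blind forecast of 1.5 kcal/mol for the gap by which the substituted carbon at unsubstituted carbon path would lie below the other, both barriers taken in electronic energy above the separated molecules at ωB97M-V/def2-TZVP//B3LYP-D3(BJ)/def2-SVP in the gas phase, came out 2.8 kcal/mol too large.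

Which path, then, stands ahead among the two computed? The substituted carbon at substituted carbon path is favoured over the substituted carbon at unsubstituted carbon path, of the paths computed. Put as a gap, the barrier in electronic energy above the separated molecules at ωB97M-V/def2-TZVP//B3LYP-D3(BJ)/def2-SVP in the gas phase of the substituted carbon at substituted carbon path lies 1.3 kcal/mol below that of the substituted carbon at unsubstituted carbon path.

How far have the new bonds come at each saddle point? Bond orders are Wiberg bond orders in the IAO basis and charges are IAO charges, at B3LYP-D3(BJ)/def2-SVP. C4-C7 at the transition state of the substituted carbon at unsubstituted carbon path, 2.50 Å, is longer than C2-C6, 2.45 Å. On the rival path, C4-C6 at the transition state of the substituted carbon at substituted carbon path, 2.42 Å, is shorter than C2-C7, 2.51 Å. In terms of progress, at the transition state of the substituted carbon at unsubstituted carbon path, C4-C7 and C2-C6 are about equally far along, and at the transition state of the substituted carbon at substituted carbon path, C4-C6 and C2-C7 are about equally far along. For the position along the path, the transition state is early in both paths.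

How is charge spread over the reacting carbons at these two saddle points? In the calculation the two carbons flanking N1 carry 0.02 e on C2 at the transition state of the substituted carbon at unsubstituted carbon path and -0.24 e on C4. On the rival path they carry 0.00 e on C2 at the transition state of the substituted carbon at substituted carbon path and -0.22 e on C4. The alkyne carbons carry -0.25 e on C6 at the transition state of the substituted carbon at unsubstituted carbon path and -0.07 e on C7. On the rival path they carry -0.27 e on C6 at the transition state of the substituted carbon at substituted carbon path and -0.05 e on C7.

How do the two ring products compare with the starting molecules? The reaction energy in electronic energy between the separate, relaxed molecules of the two sides at ωB97M-V/def2-TZVP//B3LYP-D3(BJ)/def2-SVP in the gas phase on the substituted carbon at unsubstituted carbon path, -96.1 kcal/mol, is lower than that on the substituted carbon at substituted carbon path, -93.7 kcal/mol.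

And at the method that supplied the geometries, how do the two barriers stand? The barrier in electronic energy above the separated molecules at B3LYP-D3(BJ)/def2-SVP in the gas phase on the substituted carbon at unsubstituted carbon path, 7.2 kcal/mol, is higher than that on the substituted carbon at substituted carbon path, 6.0 kcal/mol.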